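Anyone handed this step sees what a synthetic chemist sees on a scheme: two small molecules, the atoms that join, and no energy at all. The forecaster started from just that. It could see the structures and the bonds that change, and it could see no number from the calculation, neither a length nor a barrier.

The step as drawn is `C1CC1[N+:9](=[CH2:1])[O-:7].CO/[CH:6]=[CH:2]/C#N>>CO[C@@H:6]1[O:7][N:9](C2CC2)[CH2:1][C@H:2]1C#N`. The step drawn here, read from left to right, is a 1,3-dipolar cycloaddition of a nitrone to an alkene. Partner A is `[CH2:1]=[N+:9]([O-:7])C1CC1`, which bears C1, O7 and N9, and partner B is `CO/[CH:6]=[CH:2]/C#N`, which bears C2 and C6.

In partner A, C1 is a bare methylene end on a double bond to N9, and N9 carries the cyclopropyl ring and O7. N9 is drawn with a positive charge and O7 with a negative one. In partner B, C2 bears the cyano group and C6 bears the methoxy group, and the two are joined by a double bond. Two bonds form, C1-C2 and O7-C6. C1-N9 drops to a single bond and C2-C6 drops to a single bond. The product is a five-membered ring of C1, C2, C6, O7 and N9, with the cyclopropyl ring still on N9, the cyano group on C2 and the methoxy group on C6.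

The forecaster mistook C1 for the nucleophilic end of the dipole, which in a nitrone is the oxygen, and mistook C2 for the most electrophilic alkene carbon, which here is C6, and it reasoned that C1 would pair with C2. On those premises, the forecaster judged that this carbon-carbon bond would be the stronger interaction and should be the more advanced of the two. O7-C6 should stay the longer bond, since partial positive character on C6 would be better stabilised by the methoxy group with that bond still open. The forecaster concluded that the transition state would be central, with one bond well underway and the other still long. The forecaster reasoned that the free energy would carry an entropic cost for uniting two molecules on top of the electronic barrier.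

Turning to the calculation, the path runs in one stage. For the energies, unless something else is named, an energy here is a free energy (harmonic, 1 M) at ωB97M-V/def2-TZVP on geometries from B3LYP-D3(BJ)/def2-SVP in the gas phase and a barrier is counted from the separated molecules. The climb from the two partners comes out as a barrier of 20.4 kcal/mol at ωB97M-V/def2-TZVP//B3LYP-D3(BJ)/def2-SVP in the gas phase, in free energy (harmonic, 1 M), above the separated molecules. The blind forecast of 26.0 kcal/mol for the barrier in free energy (harmonic, 1 M) above the separated molecules at ωB97M-V/def2-TZVP//B3LYP-D3(BJ)/def2-SVP in the gas phase was 5.6 kcal/mol too high. The step as a whole comes with a reaction energy of -21.2 kcal/mol at ωB97M-V/def2-TZVP//B3LYP-D3(BJ)/def2-SVP in the gas phase, in free energy (harmonic, 1 M), between the separate, relaxed molecules of the two sides.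

The frontier orbitals come next. Partner A has the HOMO of partner A at -6.1 eV at B3LYP-D3(BJ)/def2-SVP, and partner B has the LUMO of partner B at -1.1 eV at B3LYP-D3(BJ)/def2-SVP. The gap from the HOMO of partner B to the LUMO of partner A at B3LYP-D3(BJ)/def2-SVP, 6.1 eV, is larger than the gap from the HOMO of partner A to the LUMO of partner B at B3LYP-D3(BJ)/def2-SVP, 5.1 eV.

Now the new bonds themselves. The optimised structure of the transition state has C1-C2 measuring 2.13 Å at the transition state. The forecast of 2.20 Å for C1-C2 was 0.07 Å too long, which counts as a hit. The carbon-oxygen contact in that structure has O7-C6 measuring 2.02 Å. The forecast of 2.50 Å for O7-C6 was 0.48 Å too long. In the product, the ring has C1-C2 measuring 1.55 Å at the product end of the path and O7-C6 measuring 1.41 Å.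

To put all the bonds on one scale, the bond orders are of Wiberg's kind, in the IAO basis and the charges are IAO charges, at B3LYP-D3(BJ)/def2-SVP. The transition state has a bond order of 0.41 for C1-C2 at the transition state and a bond order of 0.38 for O7-C6. The bonds already present in the partners stand at a bond order of 1.37 for C1-N9, a bond order of 1.31 for C2-C6 and a bond order of 1.15 for N9-O7. C1-C2 has covered 42% of the way to its product bond order, and O7-C6 has covered 38% of the way to its product bond order. On average the two forming bonds stand at 40% of their change in bond order. The same structure has a synchronicity of 0.95 at the transition state. C1-C2 and O7-C6 are about equally far along at the transition state. The blind forecast that the transition state would be central holds: this is a central transition state.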